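In `[F:8][C:2][F:6].CC[C:5]#[C:3]C(=O)OC>>CC[C:5]1=[C:3](C(=O)OC)[C@:2]1([F:8])[F:6]`, two bonds have to be made, C2-C5 and C2-C3, and C5-C3 drops from a triple to a double bond. As drawn, from left to right, this step is an addition of a singlet carbene to an alkyne (a cyclopropene forms). The carbene `[F:8][C:2][F:6]` is difluorocarbene: its carbon, C2, is joined by single bonds to two fluorine atoms, F8 and F6, and has no other neighbour. It is drawn without formal charges. The alkyne `CC[C:5]#[C:3]C(=O)OC` is an open chain in which C5 and C3 are joined by the triple bond. C5 carries an ethyl group. C3 carries a methyl ester group, attached through its carbonyl carbon, and the methyl group of that ester sits on the single-bonded oxygen. Neither alkyne carbon bears a hydrogen atom, and each has exactly one substituent, so the two ends of the triple bond differ: one carries an alkyl group and the other an ester group. The two molecules combine in a ratio of one to one, and the product contains every atom of both. No bond is drawn as broken, and the ethyl and ester groups are attached in the same way on both sides of the arrow. The product `CC[C:5]1=[C:3](C(=O)OC)[C:2]1([F:8])[F:6]` contains a new three-membered ring of C2, C3 and C5, in which C5-C3 is the double bond; C2 now has four neighbours, the two ring carbons and the two fluorine atoms, while C5 and C3 each have three. Counted from the separated molecules: electronic energies, gas phase, geometries from B3LYP-D3(BJ)/def2-SVP throughout. This step's barrier reads 7.3 kcal/mol at B3LYP/def2-SVP and 3.0 kcal/mol at B3LYP-D3(BJ)/def2-SVP, a move by -4.3 kcal/mol. The 30 steps of its class computed alike show -4.9 kcal/mol in the median for that change, eight of ten between -5.3 kcal/mol and -4.3 kcal/mol: this step lies at the upper edge of that span. In eight of ten or more of these steps the class's median, added to the barrier at B3LYP/def2-SVP, gave the barrier at B3LYP-D3(BJ)/def2-SVP to within 0.6 kcal/mol: on a next step of the class computed alike allow for that much. For this step too the sum came within the allowance: 2.4 kcal/mol, 0.6 kcal/mol from its barrier at B3LYP-D3(BJ)/def2-SVP; with nothing added the two barriers lie 4.3 kcal/mol apart; this step is one of the 30 steps counted.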